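I start with what is drawn: `CC(C)[C:1](/[CH:9]=[C:5](/C)[O:3][SiH3:2])=[O:6]>>CC(C)/[C:1](=[CH:9]/[C:5](C)=[O:3])[O:6][SiH3:2]`. C1 carries an isopropyl group and is double-bonded to O6. C5 carries a methyl group and O3. O3 holds the silyl group through Si2. C9 stands between C1 and C5 and bears one hydrogen. So Si2 moves from O3 to O6. O6-Si2 forms and O3-Si2 breaks. C1-C9 rises to a double bond, and so does C5-O3. O6-C1 drops to a single bond, and so does C9-C5.

The step drawn here, read from left to right, is a 1,5-shift of a silyl group between the two oxygens of a silyl enol ether of a 1,3-dicarbonyl compound.

One saddle point lies between the two ends. How high is it? And which number do I call the barrier? I fix the convention now: unless something else is named, an energy here is an electronic energy at ωB97M-V/def2-TZVP on geometries from B3LYP-D3(BJ)/def2-SVP in the gas phase, and a barrier is counted from the reactant at its lowest located minimum.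

The climb comes out as a barrier of 3.3 kcal/mol in electronic energy above the reactant at its lowest located minimum at ωB97M-V/def2-TZVP//B3LYP-D3(BJ)/def2-SVP in the gas phase. Now I walk through the kinds of energy. Zero-point energy is the next term, and I write down a barrier of 3.3 kcal/mol in electronic energy with zero-point energy above the reactant at its lowest located minimum at ωB97M-V/def2-TZVP//B3LYP-D3(BJ)/def2-SVP in the gas phase. Enthalpy comes next, and the calculation has a barrier of 2.8 kcal/mol in enthalpy above the reactant at its lowest located minimum at ωB97M-V/def2-TZVP//B3LYP-D3(BJ)/def2-SVP in the gas phase. Then I reach free energy, where I note a barrier of 4.3 kcal/mol in free energy (harmonic, 1 atm) above the reactant at its lowest located minimum at ωB97M-V/def2-TZVP//B3LYP-D3(BJ)/def2-SVP in the gas phase.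

The treatment after Grimme gives each vibration an entropy between that of a harmonic oscillator and that of a free rotor, nearer the rotor the softer the vibration, while zero-point energy and enthalpy stay harmonic. With that treatment I have a barrier of 3.9 kcal/mol in free energy (low modes after Grimme, 1 atm) above the reactant at its lowest located minimum at ωB97M-V/def2-TZVP//B3LYP-D3(BJ)/def2-SVP in the gas phase.

The standard state is the next thing to change. For the harmonic treatment I note a barrier of 4.3 kcal/mol in free energy (harmonic, 1 M) above the reactant at its lowest located minimum at ωB97M-V/def2-TZVP//B3LYP-D3(BJ)/def2-SVP in the gas phase. For the low modes I note a barrier of 3.9 kcal/mol in free energy (low modes after Grimme, 1 M) above the reactant at its lowest located minimum at ωB97M-V/def2-TZVP//B3LYP-D3(BJ)/def2-SVP in the gas phase.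

Where does the count begin? This step has one reactant, and the end of the path on its side is a starting point of its own. I take that zero and write down a barrier of 3.3 kcal/mol in electronic energy above the minimum at the reactant end of the path at ωB97M-V/def2-TZVP//B3LYP-D3(BJ)/def2-SVP in the gas phase.

Where does the step lead? I find a reaction energy in electronic energy between the minima at the two ends of the path at ωB97M-V/def2-TZVP//B3LYP-D3(BJ)/def2-SVP in the gas phase that comes to -0.3 kcal/mol. I also have a reaction energy in electronic energy between the minima at the two ends of the path at B3LYP-D3(BJ)/def2-SVP in the gas phase that comes to -0.2 kcal/mol.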